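This case starts from two small molecules, and the drawings already fix much of what can be said about the reacting atoms. In the diazo compound `CC[CH:8]=[N+:7]=[N-:5]`, C8 carries an ethyl group and one hydrogen; it is joined to the central nitrogen N7, and N5 stands at the end of the chain. In `O=C(C(F)(F)F)[C:6]1=[CH:3]CCC1`, the alkene carbons C3 and C6 belong to a five-membered carbocycle. C3 carries one hydrogen and a ring methylene group. C6 carries a ring methylene group and a carbonyl carbon, and that carbonyl carbon bears a trifluoromethyl group.

Written out with its labels, the reaction is `CC[CH:8]=[N+:7]=[N-:5].O=C(C(F)(F)F)[C:6]1=[CH:3]CCC1>>CC[C@@H:8]1[N:7]=[N:5][C@:6]2(C(=O)C(F)(F)F)CCC[C@H:3]12`. As drawn, from left to right, this step is a 1,3-dipolar cycloaddition of a diazo compound to an alkene. Two bonds form, C8-C3 and N5-C6, and the ring they close holds C8, N7, N5, C6 and C3, five atoms in all, sharing C3-C6 with the carbocycle. C3-C6 drops to a single bond, and so does C8-N7. N7 and N5 remain joined, drawn with a double bond in the product. The product as drawn has stereocentres at C8, C6 and C3.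

What the drawing leaves open is the height of the barrier, the place of the transition state and the sequence of the two new bonds. The energies obey one convention: unless something else is named, an energy here is an electronic energy at B3LYP-D3(BJ)/def2-SVP in the gas phase and a barrier is counted from the complex of the two partners. The bonds obey another: by bond order is meant the Wiberg bond order in the IAO basis.

The pairs to look at are C8 with C3 and N5 with C6. 25% of the way along the stretch of the path in which the bonds change, the electronic energy at B3LYP-D3(BJ)/def2-SVP in the gas phase lies 8.1 kcal/mol above the complex of the two partners; C8-C3 measures 2.26 Å (bond order 0.29), N5-C6 measures 2.60 Å (0.12). Where does the transition state lie on the way? The transition state is reached at 32% of the stretch of the path in which the bonds change. How high does it stand? The calculation assigns it an 8.6 kcal/mol barrier at B3LYP-D3(BJ)/def2-SVP in the gas phase, in electronic energy, above the complex of the two partners. Beside it stands a 10.4 kcal/mol barrier at ωB97M-V/def2-TZVP//B3LYP-D3(BJ)/def2-SVP in the gas phase, in electronic energy, above the complex of the two partners. How far have the forming bonds come there? The two forming bonds have made 28% of their change in bond order at the transition state, on average: by that measure (under 40% early, over 60% late) it is early; where it lies on the way, in per cent of the stretch, is another measure.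

The path runs in one stage. Do C8-C3 and N5-C6 change together or one after the other? Along the path C8-C3 changes before N5-C6. In the calculation, C8-C3 is half changed at 37% of the stretch of the path in which the bonds change, and N5-C6 is half changed at 66% of that stretch.

C8-C3 and N5-C6 are again the bonds to read. 75% of the way along the stretch of the path in which the bonds change, the electronic energy at B3LYP-D3(BJ)/def2-SVP in the gas phase lies 11.1 kcal/mol below the complex of the two partners; C8-C3 measures 1.61 Å (bond order 0.92), N5-C6 measures 2.05 Å (0.54). The point at 75% of that stretch is not the path's end: its energy stands 13.4 kcal/mol above the minimum at the product end of the path. For the step, the calculation gives a reaction energy of -24.5 kcal/mol at B3LYP-D3(BJ)/def2-SVP in the gas phase, in electronic energy, between the minima at the two ends of the path. With the geometries unchanged, a better level, ωB97M-V/def2-TZVP, gives this step a reaction energy of -32.7 kcal/mol.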